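The first thing the forecaster saw was the step itself, `C[C:1]1=[CH:6][CH2:4][C:9](c2cccc(Cl)c2)=[CH:10][CH2:5]1>>C[c:1]1[cH:6][cH:4][c:9](-c2cccc(Cl)c2)[cH:10][cH:5]1.[H][H]`. As drawn, from left to right, this step is a loss of dihydrogen from a cyclohexa-1,4-diene to an arene. Its first idea was that the two methylene hydrogens H4 and H5 would leave as one molecule while the ring turned into the arene.

The drawing gives the layout. Six carbons make up the ring, in the order C1, C6, C4, C9, C10 and C5. C1 carries a methyl group and is double-bonded to C6. C9 carries a chlorophenyl group, with its chlorine in the meta position, and is double-bonded to C10. The methylene carbons C4 and C5 sit between these two double bonds: C4 is joined to C6 and C9, and C5 is joined to C1 and C10. Two bonds must break, H4-C4 and C5-H5, and one must form, H4-H5.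

The forecaster judged that the methyl group beside C5 and the chlorophenyl group beside C4 would leave the two ends roughly balanced. It reasoned that the aryl group should lower the barrier only slightly and that the chlorine should be too remote to matter. The climb should depend mainly on the cost of stretching two carbon-hydrogen bonds inside a constrained six-membered array. The forecaster expected only a modest driving force. It concluded that the transition state should be central, with both breaking bonds stretched to the same length and neither lagging the other. It guessed a figure for the climb and a figure for each stretched bond.

Now to the optimised structures, and to the two bonds that have to break. At the C4 end the calculation has an H4-C4 distance of 1.11 Å at the reactant end of the path and an H4-C4 distance of 1.50 Å at the transition state. The forecast of 1.45 Å for H4-C4 is 0.05 Å shorter than the calculated value and counts as a hit. At the C5 end the same two points of the path have a C5-H5 distance of 1.11 Å at the reactant end of the path and a C5-H5 distance of 1.51 Å at the transition state. The forecast of 1.45 Å for C5-H5 is 0.06 Å shorter than the calculated value and counts as a hit. Set side by side, H4-C4 at the transition state, 1.50 Å, and C5-H5, 1.51 Å, are about the same. Between the two hydrogens, the bond that has to form shows an H4-H5 distance of 1.03 Å at the transition state, and the departing hydrogen molecule ends up with an H4-H5 distance of 0.76 Å at the product end of the path.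

How high is the climb to that structure? The level is ωB97X-D/def2-TZVP//B3LYP-D3(BJ)/def2-SVP in the gas phase and the energies are given in electronic energy, unless something else is named; a barrier is counted from the minimum at the reactant end of the path. The computed step needs a 51.5 kcal/mol barrier in electronic energy above the minimum at the reactant end of the path at ωB97X-D/def2-TZVP//B3LYP-D3(BJ)/def2-SVP in the gas phase. The blind forecast of 45.0 kcal/mol for the barrier in electronic energy above the minimum at the reactant end of the path at ωB97X-D/def2-TZVP//B3LYP-D3(BJ)/def2-SVP in the gas phase lies 6.5 kcal/mol under the calculated value. Across the whole step the calculation arrives at a reaction energy in electronic energy between the minima at the two ends of the path at ωB97X-D/def2-TZVP//B3LYP-D3(BJ)/def2-SVP in the gas phase that comes to 1.0 kcal/mol.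

What do the bonds look like at the top of that climb? By bond order is meant the Wiberg bond order in the IAO basis, by charge the IAO charge, at B3LYP-D3(BJ)/def2-SVP. The three bonds that the drawing changes show a bond order of 0.46 for H4-C4 at the transition state, a bond order of 0.45 for C5-H5 and a bond order of 0.43 for H4-H5. The bond order of H4-C4 at the transition state, 0.46, and that of C5-H5, 0.45, are about the same. The ring bonds on either side of C4 carry a bond order of 1.20 for C4-C6 at the transition state and a bond order of 1.16 for C4-C9. Those on either side of C5 carry a bond order of 1.16 for C1-C5 and a bond order of 1.21 for C5-C10. The two drawn double bonds of the ring carry a bond order of 1.67 for C6-C1 and a bond order of 1.62 for C10-C9.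

Charges come next, each beside its value in the reactant. The departing hydrogens show a charge of 0.14 e on H4 at the reactant end of the path and a charge of 0.03 e on H4 at the transition state. The partner hydrogen has a charge of 0.13 e on H5 at the reactant end of the path and a charge of 0.03 e on H5 at the transition state. The carbons they leave behind have a charge of -0.24 e on C4 at the reactant end of the path and a charge of -0.16 e on C4 at the transition state. The opposite methylene carbon has a charge of -0.24 e on C5 at the reactant end of the path and a charge of -0.16 e on C5 at the transition state.

How far has each bond come on its way from one end to the other? The path has a single stage, and along the path C5-H5 and H4-C4 change together. H4-H5 has made 43% of its change in bond order at the transition state. On the breaking side, H4-C4 has made 50% of its change in bond order, and C5-H5 has made 51% of its change in bond order. C5-H5 and H4-C4 are about equally far along at the transition state. The calculation also assigns the structure a synchronicity of 0.94 at the transition state. The three forming and breaking bonds have made 48% of their change in bond order on average at the transition state. The blind forecast that the transition state would be central holds: the saddle point is central.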